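The bonds to be made and broken are named by the atom labels of the reaction `N[C:5](=O)[OH:1].C=C(C)[CH2:9]O>>C=C(C)[CH:9](O)[C:5](N)=O.[OH2:1]`. This step is classed by the bonds that change in it: a carbon-carbon bond forms, a hydrogen-oxygen bond forms, a carbon-hydrogen bond breaks and a carbon-oxygen bond breaks; the other members are steps that start from two molecules, taken from a public data set and computed anew, that share this pattern. In the steps of one class the same bonds change and the same ones share an atom; the members have at most 10 non-hydrogen atoms. By label, C9-C5 and H9-O1 form, and C9-H9 and C5-O1 break. Carbamic acid supplies C5, a carbonyl carbon that bears an amino group, a doubly bonded oxygen and the hydroxyl oxygen O1, which carries a hydrogen of its own. Methallyl alcohol supplies C9, a methylene carbon that bears a hydroxyl group, the hydrogen H9, a further hydrogen and an alkene carbon; that alkene carbon in turn carries a methyl group and a terminal methylene group. H9 is bonded to carbon in the reactant and to oxygen in the product. O1 is bonded to carbon and one hydrogen in the reactant and to two hydrogens in the product, as water. The new carbon-carbon bond C9-C5 makes the other product an amide with a hydroxyl group on the neighbouring carbon: C5 now bears C9, the amino group and the doubly bonded oxygen, and C9 bears C5, its hydroxyl group, one hydrogen and the alkene carbon. At the saddle point the reacting atoms C9, C5, O1 and H9 form a ring of four atoms. B3LYP-D3(BJ)/def2-SVP for energies, geometries and harmonic frequencies alike, ideal gases at 298.15 K and 1 atm each; in this class two molecules meet at the saddle point, and barriers count from the separated molecules. Zero-point energy, thermal enthalpy and entropy all change on the way up; the first two changes, and minus the temperature times the third, make the electronic barrier a free energy of activation. This step's barrier goes from 74.9 kcal/mol in electronic energy to 84.1 kcal/mol in free energy: by +9.2 kcal/mol. At the saddle point the two partners travel and tumble as one body; the free motion that is lost shows in the entropy term, +12.6 kcal/mol by itself. Over 71 counted steps of the class: a median correction of +8.2 kcal/mol, +6.4 kcal/mol to +9.4 kcal/mol for four in five; this step's correction lies inside that range. With only the electronic barrier of a further step in hand: add 8.2 kcal/mol, keep 1.8 kcal/mol as margin; at least four of five counted steps lay inside. For this step the sum is 83.1 kcal/mol, the computed barrier 84.1 kcal/mol: a gap of 1.0 kcal/mol, inside the margin.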